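`N[C:6](/[N:3]=[CH:5]/O)=[C:2](N)N`

As drawn, C2 carries two amino groups, C6 one amino group and C5 a hydroxy group and a hydrogen, while N3 is bonded to C6 and C5 and carries no hydrogen: `N[C:6](/[N:3]=[CH:5]/O)=[C:2](N)N>>N[C:6]1=[N:3][CH:5](O)[C:2]1(N)N`. The steps classed with this one are steps that start from one molecule, taken from a public data set and computed anew; they share one pattern of bonds with it: a carbon-carbon bond forms, a carbon-nitrogen single bond becomes a double bond, a carbon-carbon double bond becomes a single bond and a carbon-nitrogen double bond becomes a single bond. The sorting looks at the changing bonds and at which of them share an atom, at nothing beyond in the molecule; the members hold up to 10 non-hydrogen atoms. The reactant is a single open-chain molecule with no ring and no formal charge, and its four reacting atoms run in a row: C2, C6, N3, C5. Two double bonds lie along that row, C6-C2 and C5-N3, with the single bond C6-N3 between them. C2 and C5 stand at the two ends of the row and have no bond to each other in the reactant. Across those ends, C2-C5 forms. In the same step, C6-C2 drops to a single bond, C6-N3 rises to a double bond and C5-N3 drops to a single bond. What is new in the product is a four-membered ring, closed by C2-C5, with C6-N3 as its one double bond. C2 now has four single bonds, to its two amino groups, to C6 and to C5. C5 now has four different neighbours: the hydroxy group, the hydrogen, N3 and C2. Electronic energies in the gas phase, barriers from the minimum at the reactant end of the path; both levels on geometries from B3LYP-D3(BJ)/def2-SVP. -1.2 kcal/mol: by so much this step's barrier moves from B3LYP-D3(BJ)/def2-SVP, 30.1 kcal/mol, to ωB97M-V/def2-TZVP, 28.9 kcal/mol. For that change the class's median is -0.8 kcal/mol over 289 steps computed alike; eight of ten lie between -3.4 kcal/mol and +0.7 kcal/mol; this step lies inside that span. The class's median move, -0.8 kcal/mol, is smaller than the allowance, so it is the allowance that counts; take the barrier at B3LYP-D3(BJ)/def2-SVP of a next step computed alike and add the median of its class; the barrier at ωB97M-V/def2-TZVP should lie within 2.6 kcal/mol of that: it held in eight of ten or more of these steps. Left as it stands, this step's 30.1 kcal/mol at B3LYP-D3(BJ)/def2-SVP lies 1.2 kcal/mol from its barrier at ωB97M-V/def2-TZVP; the sum with the median, 29.3 kcal/mol, is 0.4 kcal/mol off, within the allowance. The 289 steps counted include this step.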